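On first sight of the structures, the forecaster thought of silicon's tolerance for five-coordination. The reaction as drawn is `c1coc(C[C:3](=[O:2])[CH2:5][SiH3:8])c1>>c1coc(C[C:3]([O:2][SiH3:8])=[CH2:5])c1`. In the reactant, C5 is a methylene carbon that carries the silyl group through Si8 and is bonded to the carbonyl carbon C3, whose double-bonded oxygen is O2. The third substituent on C3 is a methylene group leading to a five-membered furan ring, and that ring is drawn alike on both sides. In the product, Si8 is bonded to O2, and C5 has become the methylene end of a carbon-carbon double bond to C3.

The step drawn here, read from left to right, is a 1,3-shift of a silyl group from carbon to oxygen.

Read from the drawing, Si8-O2 forms and Si8-C5 breaks, while C3-O2 drops to a single bond and C5-C3 rises to a double bond.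

The forecaster pictured silicon bridging C5 and O2 at the transition state. It reasoned that the larger, more diffuse valence orbitals of silicon should make this bridging easier than the corresponding shift of a hydrogen. The forecaster argued that the strong silicon-oxygen bond should outweigh the weaker silicon-carbon bond, and that the step should release energy. Both points should help to hold the barrier down, in the forecaster's view. It expected Si8-C5 to be stretched past its normal length at the transition state, and it expected Si8-O2 to remain longer than in the product. The forecaster reasoned that the bridging geometry should force both partial bonds to be substantially formed. The forecaster concluded that the transition state should be central.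

The energies come first, and barriers are counted from the reactant at its lowest located minimum; unless something else is named they are given in electronic energy, in the gas phase, at ωB97M-V/def2-TZVP//B3LYP-D3(BJ)/def2-SVP. Between the two sides of the drawing the calculation places a -6.5 kcal/mol reaction energy in electronic energy between the separate, relaxed molecules of the two sides at ωB97M-V/def2-TZVP//B3LYP-D3(BJ)/def2-SVP in the gas phase. How high is the climb between them? It comes to a barrier of 29.6 kcal/mol in electronic energy above the reactant at its lowest located minimum at ωB97M-V/def2-TZVP//B3LYP-D3(BJ)/def2-SVP in the gas phase. The blind forecast of 34.0 kcal/mol for the barrier in electronic energy above the reactant at its lowest located minimum at ωB97M-V/def2-TZVP//B3LYP-D3(BJ)/def2-SVP in the gas phase came out 4.4 kcal/mol too high.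

The saddle point carries a single imaginary frequency of 496i cm-1, and the path has a single stage. Si8-O2 makes up 33% of the stretching of the two forming and breaking bonds in the imaginary mode, and Si8-C5 makes up 67% of the stretching of the two forming and breaking bonds in the imaginary mode.

What do the two bonds look like at that point? The bond to carbon starts from an Si8-C5 distance of 1.90 Å at the reactant end of the path, and the optimised saddle point has an Si8-C5 distance of 2.25 Å at the transition state. The forecast of 2.35 Å for Si8-C5 came out 0.10 Å too long, which counts as a hit. On the oxygen side the computed structure shows an Si8-O2 distance of 1.93 Å, and the path ends with an Si8-O2 distance of 1.68 Å at the product end of the path. The blind forecast of 2.05 Å for Si8-O2 at the transition state came out 0.12 Å too long, which counts as a hit.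

Charges and bond orders take the question further, and charges are IAO charges and bond orders are Wiberg bond orders in the IAO basis, at B3LYP-D3(BJ)/def2-SVP. Along the first part of the path, Si8 goes from a charge of 0.64 e on Si8 at the reactant end of the path to a charge of 0.76 e on Si8 at the transition state. For O2 the pair is a charge of -0.40 e on O2 at the reactant end of the path and a charge of -0.50 e on O2 at the transition state, and for C5 it is a charge of -0.57 e on C5 at the reactant end of the path and a charge of -0.52 e on C5 at the transition state.

How far have the bonds come at the saddle point? The two bonds to silicon stand at a bond order of 0.45 for Si8-O2 and a bond order of 0.41 for Si8-C5. The carbon skeleton and its oxygen show a bond order of 1.38 for C5-C3 and a bond order of 1.37 for C3-O2. Si8-O2 has made 55% of its change in bond order, and Si8-C5 has made 55% of its change in bond order. The blind forecast that the transition state would be central holds: the transition state is central.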